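Which bonds change, and between which labelled atoms, in the step `Clc1ccc([C:9]2=[C:5](Cl)[C:7](=[O:1])[C:3](=[O:6])[O:8]2)cc1>>[O+:6]#[C-:3].Clc1ccc([C:9](=[O:8])[C:5](Cl)=[C:7]=[O:1])cc1`? O8-C3 and C3-C7 have to be broken. The step drawn here, read from left to right, is a loss of carbon monoxide from a furan-2,3-dione to an alpha-oxoketene. The reactant `[O:6]=[C:3]1[O:8][C:9](c2ccc(Cl)cc2)=[C:5](Cl)[C:7]1=[O:1]` is a five-membered ring of O8, C3, C7, C5 and C9. C3 carries the carbonyl oxygen O6 and is joined to the ring oxygen O8, which gives an ester group inside the ring. C3 is also joined to C7, a ketone carbon that carries O1. C5 and C9 are linked by the one carbon-carbon double bond of the ring. C5 carries a chlorine atom, and C9 carries O8 and a phenyl ring with a chlorine atom para to the point of attachment. Both bonds to be broken end at C3, whose one remaining partner is O6. C3 and O6 make up the carbon monoxide `[C-:3]#[O+:6]`, drawn with a triple bond, a formal negative charge on C3 and a formal positive charge on O6. The other product `[O:1]=[C:7]=[C:5](Cl)[C:9](=[O:8])c1ccc(Cl)cc1` is an open chain. O8-C9 rises to a double bond, and C9 is now a ketone carbon bearing the aryl group. C5-C9 drops to a single bond. C7-C5 rises to a double bond, and C7, bonded to C5 and O1 alone, is the middle carbon of the ketene unit. One level throughout, B3LYP-D3(BJ)/def2-SVP, geometries and harmonic frequencies included; 298.15 K, an ideal gas at 1 atm; in this class one molecule passes through the saddle point; each barrier is taken from the reactant at its lowest located minimum. A free energy of activation holds more than the electronic barrier: the changes in zero-point energy and thermal enthalpy, and the entropy change times minus the temperature. A correction of -4.2 kcal/mol leads from this step's barrier of 35.3 kcal/mol in electronic energy to 31.1 kcal/mol in free energy. A lone molecule gives up neither its translation nor much of its rotation on the way up, so the entropy term stays small: -2.0 kcal/mol. Among 337 steps of this class the correction runs from -4.5 kcal/mol to -3.2 kcal/mol in four cases of five, with -4.1 kcal/mol as its median; the step told here lies inside that range. On a further step of the class take 4.1 kcal/mol off the electronic barrier and keep a margin of 0.9 kcal/mol: that held in at least four of five counted steps. Tried on this step: 35.3 kcal/mol with 4.1 kcal/mol taken off comes to 31.2 kcal/mol; the calculation gives 31.1 kcal/mol: 0.1 kcal/mol off, inside the margin.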